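`C[Si](C)(C)[CH:7]=[N+:2]=[N-:6].C[C:4]1=[CH:5]C(=O)OC1=O`

Five atoms make up the ring in which everything happens here: C7, N2 and N6 from one partner, C5 and C4 from the other. The first partner is `C[Si](C)(C)[CH:7]=[N+:2]=[N-:6]`, a chain of carbon, nitrogen and nitrogen with a trimethylsilyl group on C7, a formal plus charge on N2 and a formal minus charge on N6. The second is `C[C:4]1=[CH:5]C(=O)OC1=O`, a cyclic anhydride with a double bond in its ring; C4 carries the methyl group and C5 carries a hydrogen. The product is `C[Si](C)(C)[C@H:7]1[N:2]=[N:6][C@@H:5]2C(=O)OC(=O)[C@:4]12C`.

Reading the drawn structures side by side, two new bonds are needed. C7-C4 forms, which joins the silyl-bearing carbon to the methyl-bearing carbon. N6-C5 forms, which joins the end nitrogen to the carbon that bears hydrogen. Inside the old skeletons, C7-N2 drops to a single bond and C4-C5 drops to a single bond. The product keeps both carbonyl groups and the ring oxygen of the anhydride as they were, and the new ring shares the C4-C5 edge with it.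

That leaves the things a drawing cannot tell. How high is the climb? Where on the way does the top lie? Does the path pause anywhere between the partners and the product? How far apart are the bonding atoms at a given point, and how much bond is there between them?

Some conventions are needed to put figures on this: the level is B3LYP-D3(BJ)/def2-SVP in the gas phase and the energies are given in electronic energy, unless something else is named; a barrier is counted from the complex of the two partners. Also, the bond orders are of Wiberg's kind, in the IAO basis.

Now walk the path from the reactant end, watching the two gaps that have to close, the one between C7 and C4 and the one between N6 and C5. On the way up, at 25% of the stretch of the path in which the bonds change the electronic energy at B3LYP-D3(BJ)/def2-SVP in the gas phase is 14.5 kcal/mol above the complex of the two partners, with C7-C4 at 2.40 Å (bond order 0.18), N6-C5 at 2.45 Å (0.13).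

The next thing to look for is the top itself. In the calculation, the transition state comes at 47% of the stretch of the path in which the bonds change, and judged by how far the bond changes have come, the transition state is early. The climb to it comes out as a 19.0 kcal/mol barrier in electronic energy above the complex of the two partners at B3LYP-D3(BJ)/def2-SVP in the gas phase. Putting a second method on the same geometries gives a 20.5 kcal/mol barrier in electronic energy above the complex of the two partners at ωB97M-V/def2-TZVP//B3LYP-D3(BJ)/def2-SVP in the gas phase.

As for a pause on the way, the path runs in one stage.

How does each of the two new bonds progress along the stretch? For the carbon-carbon link, C7-C4 reaches half of its change at 50% of the stretch of the path in which the bonds change. For the nitrogen-carbon link, N6-C5 reaches half of its change at 60% of that stretch.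

What remains is the product end, where the thing to check is whether both gaps have reached ordinary bonding distances and where the energy stands against the starting complex. Close to the finish, at 99% of the stretch of the path in which the bonds change the electronic energy at B3LYP-D3(BJ)/def2-SVP in the gas phase is 6.1 kcal/mol below the complex of the two partners, with C7-C4 at 1.60 Å (bond order 0.92), N6-C5 at 1.61 Å (0.89).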